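`C[N:9]=[N+:1]=[N-:7].COC(=O)[C:5](CO)=[CH2:3]>>COC(=O)[C@@:5]1(CO)[N:9](C)[N:1]=[N:7][CH2:3]1`

`C[N:9]=[N+:1]=[N-:7].CC[C:5](C(=O)OC)=[CH2:3]>>CC[C@:5]1(C(=O)OC)[N:9](C)[N:1]=[N:7][CH2:3]1`

As drawn, from left to right, either reaction is a 1,3-dipolar cycloaddition of an azide to an alkene.

The two reactions differ at one position: C5 of the alkene bears a hydroxymethyl group in the hydroxymethyl member and an ethyl group in the ethyl member. The rest of the drawing is common to both. The azide is methyl azide, with its methyl group on N9, N1 as the middle nitrogen and N7 as the terminal one. The alkene is a methyl acrylate: C3 is its unsubstituted methylene end, and C5 carries the methyl ester group beside the varied group. Two bonds form, N9-C5 and N7-C3, and no bond is drawn as breaking. The C5-C3 double bond drops to a single bond, and the N9-N1 bond drops to a single bond. The varied group sits directly on C5, an atom that receives one of the new bonds, and its own atoms take part in no bond change. Each product is a ring of five atoms, running from C5 through N9, N1, N7 and C3 back to C5, with a double bond between N1 and N7 and the methyl group still on N9. In each product C5 bears four different substituents, and one configuration is drawn.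

Electronic energy and the level B3LYP-D3(BJ)/def2-SVP apply to every barrier here; both media use one set of geometries, optimised in the gas phase; gaps of 1.0 kcal/mol or less are left uncalled; the zero of both barriers is the separated molecules.

In the gas phase, the hydroxymethyl member has a barrier of 8.1 kcal/mol and the ethyl member one of 10.5 kcal/mol, a gap of 2.4 kcal/mol with the hydroxymethyl member as the lower.

The hydroxymethyl member's barrier stands at 9.6 kcal/mol and the ethyl member's at 11.4 kcal/mol in a conductor-like polarizable continuum model of toluene, a gap of 1.8 kcal/mol with the hydroxymethyl member as the lower.

Going from the gas phase to the conductor-like model of toluene, the barrier of the hydroxymethyl member moves by +1.5 kcal/mol, that of the ethyl member by +0.9 kcal/mol; taken as the ethyl member's barrier less the hydroxymethyl member's, the gap is +2.4 kcal/mol in the gas phase and +1.8 kcal/mol in the conductor-like model of toluene, a move of 0.6 kcal/mol.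

Taking the counted pairs of the class together, 490 pairs of 505 reactions, a barrier's move has a median size of 0.8 kcal/mol, a gap's move one of 0.3 kcal/mol, and eight of ten gaps move by no more than 0.6 kcal/mol; where the gap is called in the gas phase, in 278 pairs, the order holds in the conductor-like model of toluene in 253, turns in none and is too close to call in 25; this pair is among those counted.

If a further pair of this class is in question, the gap in the gas phase carries over to the conductor-like model of toluene as it is, within 0.6 kcal/mol in eight cases of ten; the barriers themselves move at least twice as far: 0.8 kcal/mol in the median against 0.3 kcal/mol; how true the continuum model is lies outside these numbers.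

With 0.6 kcal/mol, the move of this pair's gap lies within the allowance of 0.6 kcal/mol; and the order stands: the lower barrier is the hydroxymethyl member's in the gas phase and in the conductor-like model of toluene.

How often such an estimate holds was counted on some computed cases of the class; for further cases it may hold less often.

On the same geometries the more reliable ωB97M-V/def2-TZVP gives gas-phase barriers of 16.0 kcal/mol for the hydroxymethyl member and 16.6 kcal/mol for the ethyl member. By those values the two barriers are too close to rank. In toluene, by the same solvent shifts as above, they become 17.5 kcal/mol for the hydroxymethyl member and 17.5 kcal/mol for the ethyl member, so there the two barriers are too close to rank.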